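What has to happen in `C/[CH:6]=[N+:9](/C)[O-:3].CC[C:2](C)=[CH2:8]>>CC[C@@:2]1(C)[C@@H:6](C)[N:9](C)[O:3][CH2:8]1`? Two bonds have to be made, C6-C2 and O3-C8. Nothing drawn on the left breaks outright; instead, C6-N9 drops to a single bond and C2-C8 drops to a single bond. Look at the atoms involved. C6 carries a methyl group and one hydrogen, N9 carries a methyl group and the positive formal charge, and O3 carries the negative one. C2 bears a methyl group and an ethyl group, and C8 is the methylene end of its double bond. The product holds O3, N9, C6, C2 and C8 in a ring of five atoms.

As drawn, from left to right, this step is a 1,3-dipolar cycloaddition of a nitrone to an alkene.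

What has to be known before anyone quotes a barrier for this step? The sceptic starts with the origin of the structures. The endo saddle point and the minima on both sides were optimised at B3LYP-D3(BJ)/def2-SVP, and every other level here is a single point on those structures. At the saddle point the reacting atoms form a ring of five atoms. Energies are given in electronic energy at B3LYP-D3(BJ)/def2-SVP in the gas phase and a barrier is counted from the separated molecules, unless something else is named. How high is the barrier at the geometry's own level, and how far does that number differ elsewhere? The calculation finds a 16.3 kcal/mol barrier at B3LYP-D3(BJ)/def2-SVP in the gas phase, in electronic energy, above the separated molecules. The step as a whole has a -24.6 kcal/mol reaction energy at B3LYP-D3(BJ)/def2-SVP in the gas phase, in electronic energy, between the separate, relaxed molecules of the two sides.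

What remains once the dispersion term is removed from that level? The single point at B3LYP/def2-SVP yields a 26.2 kcal/mol barrier at B3LYP/def2-SVP//B3LYP-D3(BJ)/def2-SVP in the gas phase, in electronic energy, above the separated molecules. The step as a whole now has a -15.3 kcal/mol reaction energy at B3LYP/def2-SVP//B3LYP-D3(BJ)/def2-SVP in the gas phase, in electronic energy, between the separate, relaxed molecules of the two sides. At B3LYP-D3(BJ)/def2-SVP, in electronic energy, the D3(BJ) dispersion term lowers the barrier, counted from the separated molecules, by 9.9 kcal/mol.

What happens with another functional on the same basis set? The next single point, ωB97X-D/def2-SVP, brings an 18.6 kcal/mol barrier at ωB97X-D/def2-SVP//B3LYP-D3(BJ)/def2-SVP in the gas phase, in electronic energy, above the separated molecules. For the whole step it brings a -31.4 kcal/mol reaction energy at ωB97X-D/def2-SVP//B3LYP-D3(BJ)/def2-SVP in the gas phase, in electronic energy, between the separate, relaxed molecules of the two sides. With B3LYP-D3(BJ)/def2-SVP as the reference, ωB97X-D/def2-SVP//B3LYP-D3(BJ)/def2-SVP gives a barrier, counted from the separated molecules, that is 2.3 kcal/mol higher, in electronic energy in the gas phase.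

And what happens when this functional stays and the basis set changes? The single point at ωB97X-D/def2-TZVP comes out with a 24.1 kcal/mol barrier at ωB97X-D/def2-TZVP//B3LYP-D3(BJ)/def2-SVP in the gas phase, in electronic energy, above the separated molecules. The whole step stands at a -24.1 kcal/mol reaction energy at ωB97X-D/def2-TZVP//B3LYP-D3(BJ)/def2-SVP in the gas phase, in electronic energy, between the separate, relaxed molecules of the two sides. With B3LYP-D3(BJ)/def2-SVP as the reference, ωB97X-D/def2-TZVP//B3LYP-D3(BJ)/def2-SVP gives a barrier, counted from the separated molecules, that is 7.8 kcal/mol higher, in electronic energy in the gas phase.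

One basis set remains to be checked, so what does it give for these structures? The single point at ωB97X-D/6-311+G(d,p) has a 22.0 kcal/mol barrier at ωB97X-D/6-311+G(d,p)//B3LYP-D3(BJ)/def2-SVP in the gas phase, in electronic energy, above the separated molecules. Its figure for the whole step is a -25.9 kcal/mol reaction energy at ωB97X-D/6-311+G(d,p)//B3LYP-D3(BJ)/def2-SVP in the gas phase, in electronic energy, between the separate, relaxed molecules of the two sides. With B3LYP-D3(BJ)/def2-SVP as the reference, ωB97X-D/6-311+G(d,p)//B3LYP-D3(BJ)/def2-SVP gives a barrier, counted from the separated molecules, that is 5.7 kcal/mol higher, in electronic energy in the gas phase.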